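`C1CC1[C:4]([CH:5]=[CH2:1])=[O:9].C1C[CH:7]=[CH:8]1`

A cyclopropyl group and a vinyl group sit on the carbonyl carbon C4 in the reaction `C1CC1[C:4]([CH:5]=[CH2:1])=[O:9].C1C[CH:7]=[CH:8]1>>C1CC1[C:4]1=[CH:5][CH2:1][C@H:8]2CC[C@H:7]2[O:9]1`. The step drawn here, read from left to right, is a hetero-Diels-Alder reaction of a heterodiene with an alkene. The heterodiene is `C1CC1[C:4]([CH:5]=[CH2:1])=[O:9]`, a ketone whose four-atom chain runs O9, C4, C5, C1: the carbonyl oxygen O9 is double-bonded to C4, C4 is single-bonded to C5, and C5 is double-bonded to the terminal methylene carbon C1. C5 bears one hydrogen and C1 bears two. The three-membered ring on C4 is joined to the chain through one of its carbons, and none of its bonds stands among those that change. The alkene is `C1C[CH:7]=[CH:8]1`, cyclobutene, a four-membered ring in which C7 and C8 are the two doubly bonded carbons. Each of them bears one hydrogen, and the other two ring atoms are methylene carbons. Two bonds form: the new bond C1-C8 joins the methylene end of the heterodiene to one alkene carbon, and the new bond O9-C7 joins the oxygen to the other. C1-C5 drops to a single bond, C4-O9 drops to a single bond, and C8-C7 drops to a single bond, while C5-C4 rises to a double bond. The transition state is exo, and at that saddle point the reacting atoms form a ring of six atoms. The product `[CH:5]1=[C:4](C2CC2)[O:9][C@@H:7]2CC[C@@H:8]2[CH2:1]1` holds a new six-membered ring of O9, C4, C5, C1, C8 and C7, which shares C8-C7 with the four-membered ring; C4, bearing the cyclopropyl group, is now an enol ether carbon. Counted from the separated molecules: electronic energies, gas phase, geometries from B3LYP-D3(BJ)/def2-SVP throughout. This step's barrier reads 14.9 kcal/mol at B3LYP-D3(BJ)/def2-SVP and 18.6 kcal/mol at B3LYP-D3(BJ)/def2-TZVP, a move by +3.7 kcal/mol. Over 153 steps of the class, computed alike, that change has a median of +3.8 kcal/mol; its middle eight tenths run from +3.0 kcal/mol to +4.5 kcal/mol: this step lies inside that span. For a next step of this class computed alike: add the class's median to the barrier at B3LYP-D3(BJ)/def2-SVP and allow for 0.8 kcal/mol: in eight of ten or more of these steps the sum lay that near the barrier at B3LYP-D3(BJ)/def2-TZVP. For this step the sum is 18.7 kcal/mol and the barrier at B3LYP-D3(BJ)/def2-TZVP 18.6 kcal/mol: 0.1 kcal/mol apart, within the allowance; without the median added the miss is 3.7 kcal/mol; this step is one of the 153 steps counted.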